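On the atoms that react in `CO[C:3]1=[CH:5][C@H:2](c2ccccc2)[N:8]=[N:7][CH2:9]1`, C2 bears a phenyl group and a hydrogen, and C9 is a methylene carbon. C2 is bonded to N8 and C9 to N7, with a double bond between the two nitrogens. The methoxy group stands on C3, which is bonded to C9 and joined by the ring double bond to C5, and C5 is bonded to C2. The ring as drawn has six members. As drawn, the step runs `CO[C:3]1=[CH:5][C@H:2](c2ccccc2)[N:8]=[N:7][CH2:9]1>>CO[C:3](/[CH:5]=[CH:2]\c1ccccc1)=[CH2:9].[N:8]#[N:7]`. As drawn, from left to right, this step is a retro-Diels-Alder loss of dinitrogen from a 3,6-dihydropyridazine to a diene.

Two bonds break, C2-N8 and C9-N7. N7-N8 rises to a triple bond, and the two nitrogens leave as a separate molecule. In the carbon chain that remains, C2-C5 rises to a double bond, C3-C9 rises to a double bond, and C5-C3 drops to a single bond. The drawing gives the bonds; the height of the climb has to come from the calculation. How high is the barrier, and from which point is it counted? How far does the number move when the same structures are taken to other levels of theory? What does a surrounding medium add?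

The level is ωB97M-V/def2-TZVP//B3LYP-D3(BJ)/def2-SVP in the gas phase, the energies are given in electronic energy and a barrier is counted from the reactant at its lowest located minimum, unless something else is named. For the loss of dinitrogen from `COC1=C[C@H](c2ccccc2)N=NC1`, the calculation finds a 16.3 kcal/mol barrier at ωB97M-V/def2-TZVP//B3LYP-D3(BJ)/def2-SVP in the gas phase, in electronic energy, above the reactant at its lowest located minimum. The path from the saddle point also ends on a minimum on the reactant side, a starting point of its own. Its count comes out as a 16.3 kcal/mol barrier at ωB97M-V/def2-TZVP//B3LYP-D3(BJ)/def2-SVP in the gas phase, in electronic energy, above the minimum at the reactant end of the path.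

Now the level of theory, with the geometries held fixed. One set of structures, the saddle point and the minima on both sides as optimised at B3LYP-D3(BJ)/def2-SVP, gives a barrier in electronic energy above the reactant at its lowest located minimum in the gas phase of 11.5 kcal/mol at B3LYP-D3(BJ)/def2-SVP, 14.7 kcal/mol at M06-2X/6-311+G(d,p), 14.8 kcal/mol at M06-2X/def2-TZVP, 16.0 kcal/mol at PBE0-D3(BJ)/def2-SVP and 16.3 kcal/mol at ωB97M-V/def2-TZVP. Each number can then be put beside the one from the level that produced the geometries. Taking the levels in turn, set against B3LYP-D3(BJ)/def2-SVP, M06-2X/6-311+G(d,p)//B3LYP-D3(BJ)/def2-SVP raises the barrier, counted from the reactant at its lowest located minimum, by 3.2 kcal/mol; both barriers are in electronic energy in the gas phase. Next, set against B3LYP-D3(BJ)/def2-SVP, M06-2X/def2-TZVP//B3LYP-D3(BJ)/def2-SVP raises the barrier, counted from the reactant at its lowest located minimum, by 3.3 kcal/mol; both barriers are in electronic energy in the gas phase. Then, set against B3LYP-D3(BJ)/def2-SVP, PBE0-D3(BJ)/def2-SVP//B3LYP-D3(BJ)/def2-SVP raises the barrier, counted from the reactant at its lowest located minimum, by 4.5 kcal/mol; both barriers are in electronic energy in the gas phase.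

The last setting is the medium, with a continuum placed around the structures. Two continuum models enter for each of two solvents. For one solvent, at B3LYP-D3(BJ)/def2-SVP, in electronic energy, a conductor-like polarizable continuum model of toluene in place of the gas phase raises the barrier, counted from the reactant at its lowest located minimum, by 1.1 kcal/mol. Beside it, at B3LYP-D3(BJ)/def2-SVP, in electronic energy, the SMD (solvation model based on density) continuum model of toluene in place of the gas phase raises the barrier, counted from the reactant at its lowest located minimum, by 1.5 kcal/mol. For the other solvent, at B3LYP-D3(BJ)/def2-SVP, in electronic energy, a conductor-like polarizable continuum model of acetonitrile in place of the gas phase raises the barrier, counted from the reactant at its lowest located minimum, by 2.0 kcal/mol. Beside it, at B3LYP-D3(BJ)/def2-SVP, in electronic energy, the SMD (solvation model based on density) continuum model of acetonitrile in place of the gas phase raises the barrier, counted from the reactant at its lowest located minimum, by 2.7 kcal/mol.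

Where does the step lead? It ends in the diene `C=C(/C=C\c1ccccc1)OC` and dinitrogen, `N#N`. The step has a reaction energy of -29.8 kcal/mol at B3LYP-D3(BJ)/def2-SVP in the gas phase, in electronic energy, between the minima at the two ends of the path. The path shows a reaction energy of -33.3 kcal/mol at ωB97M-V/def2-TZVP//B3LYP-D3(BJ)/def2-SVP in the gas phase, in electronic energy, between the minima at the two ends of the path.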